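How high is the barrier when this anilide turns about its amide bond? We put the drawing on the board: `N(C(c1[cH:2][c:8](c(cc1)OC)[NH:7][C:4]([CH2:6][CH3:1])=[O:5])=O)C1CCC1`. A methoxy group sits on the ring carbon beside C8, a cyclobutyl amide sits further round the ring, and C4 carries O5 and the ethyl chain C6-C1. No bond forms or breaks: this is a turn around the carbon-nitrogen bond of an N-aryl amide. We watch C4-N7, the bond joining the carbonyl carbon to the nitrogen on the ring. The neural network potential OrbMol v2 supplied both geometries and energies. We mark the two ends of the motion on the board. In the form it leaves C8 stands on the side of O5, and in the form it reaches H7 does. A forecast comes first.

The forecaster saw the kind of step, the drawing and a short note on the start, and no number. The forecaster reasoned that the start was almost flat, with H7 touching the neighbouring methoxy oxygen and the ethyl group pointing away from the ring. At the end, the forecaster judged, the ring lay beside the ethyl group, and crowding twisted it out of the amide plane, costing its conjugation with nitrogen and weakening the methoxy contact, so the end form ought to lie clearly above the start, by more than in a plain anilide. For the saddle point the forecaster pictured the lone pair of N7 leaving the carbonyl and N7 pyramidalising. Amide resonance was already shared with the ring, and the ring amide withdrew electrons a little, which together pulled the barrier below that of an alkyl amide. The stabilised flat start and the lost hydrogen contact pushed it back up somewhat. Last, the forecaster reckoned that C4-N7 lost its partial double-bond character at the transition state and stretched.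

Now we read the calculation, geometry first. OrbMol v2 was trained to match ωB97M-V/def2-TZVPD. C4-N7 is 1.37 Å in the form it leaves, 1.45 Å in the transition state and 1.38 Å in the form it reaches. The guess of 1.44 Å for the axis at the saddle point came out 0.01 Å too short. The dihedral angle O5-C4-N7-H7 runs from about 180° through 67° at the transition state to about 10°. In the form it leaves the torsion O5-C4-N7-C8 is about 0°, at the saddle point -63°, in the form it reaches about 180°. At the transition state C8 and H7 straddle the carbonyl plane and lean toward O5. The angle sum at N7 goes from 360° in the form it leaves to about 340° at the saddle and to 359° in the form it reaches. We step outward to the ethyl chain and the ring. C4-C6 measures 1.50 Å in the transition state, against 1.52 Å in the form it leaves and 1.51 Å in the form it reaches. A turn about C6-C4 comes with the motion: the torsion angle C1-C6-C4-O5 is about -45° in the form it leaves, 1° in the transition structure and about 70° in the form it reaches. A turn about N7-C8 comes with the motion: the departure from flat about N7-C8 reads about 30° at the transition state, against about 10° in the form it leaves and about 50° in the form it reaches.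

Then we go to the energies. The zero is the first minimum, with gas-phase electronic energy. The calculation finds a 17.0 kcal/mol barrier. The path started from one initial conformer. Counted from the start, the final form is 4.5 kcal/mol higher, and the profile carries a barrier of 12.5 kcal/mol for the way back. The guess of 4.5 kcal/mol for the end minus the start met the computed value. Just one of the two paths over the top was followed. That leaves the question we opened with. For the barrier the guess stood at 16.5 kcal/mol, 0.5 kcal/mol too low.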